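Two molecules meet in `COC(=O)[C:2](C#N)=[N+:3]=[N-:4].O=[N+]([O-])[CH:1]=[CH2:8]>>COC(=O)[C@:2]1(C#N)[N:3]=[N:4][CH2:8][C@@H:1]1[N+](=O)[O-]`. One is a diazo compound whose diazo carbon also carries a methyl ester group and a cyano group; the other is an alkene with a nitro group on one of its carbons. Two bonds form, C2-C1 and N4-C8, and a ring of five atoms closes.

For the names used below, partner A is `COC(=O)[C:2](C#N)=[N+:3]=[N-:4]`, which bears C2, N3 and N4, and partner B is `[CH2:8]=[CH:1][N+](=O)[O-]`, which bears C1 and C8. In the computed path, at the reactant end of the path the two partners lie side by side in one complex.

Atom by atom, the IAO charge, at B3LYP-D3(BJ)/def2-SVP, in e at the reactant end of the path, then at the transition state, then at the product end: C2 -0.15, -0.04, 0.01; N3 0.26, 0.11, -0.08; N4 -0.01, -0.01, -0.06; C1 -0.09, -0.11, -0.07; C8 -0.22, -0.26, -0.18.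

N3 is the middle atom of the diazo group, drawn with a formal positive charge between the diazo carbon and the terminal nitrogen. In the calculation, among the labelled atoms N3 has become more negative by 0.15 e on the way to the transition state, more than any other.

C2 is the diazo carbon itself, the atom that holds the ester group and the cyano group. At this atom the picture is this: the largest shift toward positive charge among the labelled atoms on the way to the transition state is C2's: 0.11 e.

Once more in the order reactant end of the path, transition state, product end, the bonds that change have these Wiberg orders (IAO basis, at B3LYP-D3(BJ)/def2-SVP): C2-C1 0.00, 0.34, 0.95; N4-C8 0.00, 0.46, 1.00; C2-N3 1.28, 1.18, 0.93; C1-C8 1.92, 1.44, 0.97; N3-N4 2.47, 2.25, 1.99.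

The transition state has a single imaginary frequency of 450i cm-1; of the stretching of the two forming bonds in that mode N4-C8 makes up the largest share, 53%.

The diazo group and the alkene both leave the shapes they have as free molecules: to reach its shape at the transition state partner A needs 27.3 kcal/mol of electronic energy and partner B 10.4 kcal/mol at B3LYP-D3(BJ)/def2-SVP in the gas phase: the larger part of the distortion is partner A's. Against that cost the calculation sets an electronic interaction energy of -23.0 kcal/mol between the two distorted partners at the transition state at B3LYP-D3(BJ)/def2-SVP in the gas phase.

Reactant end of the path, transition state, product end: in that order, the sum of the Wiberg orders of the changing bonds that end at one atom: N3 (C2-N3 and N3-N4): 3.75, 3.43, 2.92, the transition state's neither the lowest nor the highest of the three by as much as 0.10; C2 (C2-C1 and C2-N3): 1.28, 1.52, 1.88, the transition state's neither the lowest nor the highest of the three by as much as 0.10.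

For the ring closure through C2-C1 and N4-C8 the computed result is a 20.7 kcal/mol barrier in electronic energy above the separated molecules at ωB97M-V/def2-TZVP//B3LYP-D3(BJ)/def2-SVP in the gas phase.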